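Which bonds have to be made, and which broken, in `c1csc([C:8]#[N+:9][O-:1])c1.CC(=O)[C:6](C)=[CH2:4]>>CC(=O)[C@:6]1(C)[C:8](c2cccs2)=[N:9][O:1][CH2:4]1`? C8-C6 and O1-C4 form, and no bond is drawn as breaking. C6-C4 drops to a single bond, and C8-N9 is drawn triple on the left and double on the right. C8 carries the sulfur-containing ring, while C6 carries a methyl group and the carbonyl group that takes no part.

As drawn, from left to right, this step is a 1,3-dipolar cycloaddition of a nitrile oxide to an alkene.

At the saddle point the reacting atoms form a ring of five atoms, and the carbonyl group on C6 is s-trans to the reacting C6-C4 double bond. That saddle point and the minima on both sides were optimised at B3LYP-D3(BJ)/def2-SVP, in gas phase. Every other level here is a single point on those structures.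

A sceptic has to ask what a barrier is worth when it comes with a level attached. How high is this one? How much of that number belongs to the level? And what has to be fixed before any number can be read at all? The convention comes here: unless the sentence names something else, read every energy as electronic energy at B3LYP-D3(BJ)/def2-SVP in the gas phase and every barrier as measured from the separated molecules.

The shifts have to be known ahead of the values. What does the dispersion term do? At B3LYP-D3(BJ)/def2-SVP, in electronic energy, the D3(BJ) dispersion term lowers the barrier, counted from the separated molecules, by 10.5 kcal/mol. Change only the basis set, and going from B3LYP-D3(BJ)/def2-SVP to B3LYP-D3(BJ)/6-31G(d)//B3LYP-D3(BJ)/def2-SVP, in electronic energy in the gas phase, lowers the barrier, counted from the separated molecules, by 2.2 kcal/mol. Now return to the original basis set and change the functional: going from B3LYP-D3(BJ)/def2-SVP to PBE0-D3(BJ)/def2-SVP//B3LYP-D3(BJ)/def2-SVP, in electronic energy in the gas phase, moves the barrier, counted from the separated molecules, by 0.4 kcal/mol: the two values count as about the same. Change the functional again, and going from B3LYP-D3(BJ)/def2-SVP to ωB97X-D/def2-SVP//B3LYP-D3(BJ)/def2-SVP, in electronic energy in the gas phase, raises the barrier, counted from the separated molecules, by 4.1 kcal/mol. Keep that functional and change the basis set, and going from B3LYP-D3(BJ)/def2-SVP to ωB97X-D/def2-TZVP//B3LYP-D3(BJ)/def2-SVP, in electronic energy in the gas phase, raises the barrier, counted from the separated molecules, by 7.4 kcal/mol.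

What, then, are the barriers themselves, taken in that same order of levels? Keeping the structures of the saddle point and of the minima on both sides as B3LYP-D3(BJ)/def2-SVP gave them, the barrier in electronic energy above the separated molecules in the gas phase is 6.2 kcal/mol at B3LYP-D3(BJ)/def2-SVP, 16.7 kcal/mol at B3LYP/def2-SVP, 4.0 kcal/mol at B3LYP-D3(BJ)/6-31G(d), 6.6 kcal/mol at PBE0-D3(BJ)/def2-SVP, 10.3 kcal/mol at ωB97X-D/def2-SVP and 13.6 kcal/mol at ωB97X-D/def2-TZVP.

One question remains: what lies between the two sides of the step? The calculation starts from a reaction energy that comes to -40.1 kcal/mol between the separate, relaxed molecules of the two sides, in electronic energy at B3LYP-D3(BJ)/def2-SVP in the gas phase. Beside it stands a reaction energy that comes to -30.0 kcal/mol between the separate, relaxed molecules of the two sides, in electronic energy at B3LYP/def2-SVP//B3LYP-D3(BJ)/def2-SVP in the gas phase. The next entry is a reaction energy that comes to -43.8 kcal/mol between the separate, relaxed molecules of the two sides, in electronic energy at B3LYP-D3(BJ)/6-31G(d)//B3LYP-D3(BJ)/def2-SVP in the gas phase. Then comes a reaction energy that comes to -46.8 kcal/mol between the separate, relaxed molecules of the two sides, in electronic energy at PBE0-D3(BJ)/def2-SVP//B3LYP-D3(BJ)/def2-SVP in the gas phase. After that stands a reaction energy that comes to -47.3 kcal/mol between the separate, relaxed molecules of the two sides, in electronic energy at ωB97X-D/def2-SVP//B3LYP-D3(BJ)/def2-SVP in the gas phase. The remaining entry is a reaction energy that comes to -42.5 kcal/mol between the separate, relaxed molecules of the two sides, in electronic energy at ωB97X-D/def2-TZVP//B3LYP-D3(BJ)/def2-SVP in the gas phase.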